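Seeing `CC[N:9]=[N+:5]=[N-:6].N#C[C:2]#[C:7]C#N>>CC[n:9]1[n:5][n:6][c:7](C#N)[c:2]1C#N`, the forecaster thought first of the cyano group on each end of the triple bond. The step drawn here, read from left to right, is a 1,3-dipolar cycloaddition of an azide to an alkyne. Partner A is `CC[N:9]=[N+:5]=[N-:6]`, which bears N5, N6 and N9, and partner B is `N#C[C:2]#[C:7]C#N`, which bears C2 and C7. In the azide, N5 stands between N6 and N9, and N9 bears the ethyl group. In the alkyne, C2 and C7 are joined by the triple bond, and each bears one cyano group. Two bonds must form, N9-C2 and N6-C7, and they close a five-membered ring of N9, N5, N6, C7 and C2.

The forecaster reasoned that two cyano groups would make the alkyne strongly electron-poor. It reasoned that the filled pi system of the azide should then donate into the empty pi orbital of the alkyne. That donation should lower the barrier below what a plain alkyne would show. The forecaster expected the loss of binding in the complex to work against that activation, and it expected the bending of the azide to do the same. The forecaster argued that a symmetric alkyne would leave any difference between the two new bonds to the azide. It mistakenly reasoned that N6 would carry the larger coefficient of the donor orbital and would be the more nucleophilic end, though in an azide that end is the substituted nitrogen, here N9. The forecaster expected N6-C7 to be the shorter of the two forming bonds at the saddle point. The forecaster concluded that a strongly exothermic ring closure would put the transition state early and leave both forming bonds long.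

The calculation takes these points up one at a time. The path runs in one stage. How long are the two new bonds at the saddle point? The optimised structure has an N9-C2 distance of 2.07 Å at the transition state. The forecast of 2.32 Å for N9-C2 was 0.25 Å too long. The second new bond appears in the same structure with an N6-C7 distance of 2.26 Å. The forecast of 2.15 Å for N6-C7 was 0.11 Å too short, which counts as a hit. But the forecast that N6-C7 would be the shorter of the two forming bonds does not hold. Once the ring has closed, the two bonds stand at an N9-C2 distance of 1.36 Å at the product end of the path and an N6-C7 distance of 1.36 Å.

Distance is one measure of how far the bonds have come, and bond order is another. Here, by bond order is meant the Wiberg bond order in the IAO basis, by charge the IAO charge, at B3LYP-D3(BJ)/def2-SVP. The saddle point has a bond order of 0.32 for N9-C2 at the transition state and a bond order of 0.26 for N6-C7. The bonds already present in the partners show a bond order of 2.17 for N5-N6 and a bond order of 2.23 for C2-C7. N9-C2 has made 25% of its change in bond order, and N6-C7 has made 19% of its change in bond order. On average the two forming bonds stand at 22% of their change in bond order. The blind forecast that the transition state would be early holds: the transition state is early. The same structure carries a synchronicity of 0.87 at the transition state.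

What happens to the charge at this point? Partner A has given up 0.19 e of charge at the transition state, and partner B has taken up 0.19 e of charge at the transition state. The atom N9 carries a charge of -0.29 e on N9 at the reactant end of the path and then a charge of -0.16 e on N9 at the transition state. The atom N6 carries a charge of -0.20 e on N6 at the reactant end of the path and then a charge of -0.12 e on N6 at the transition state. The frontier orbitals of the two partners include the HOMO of partner A at -7.0 eV at B3LYP-D3(BJ)/def2-SVP and the LUMO of partner B at -3.3 eV at B3LYP-D3(BJ)/def2-SVP. The gap from the HOMO of partner A to the LUMO of partner B at B3LYP-D3(BJ)/def2-SVP, 3.6 eV, is smaller than the gap from the HOMO of partner B to the LUMO of partner A at B3LYP-D3(BJ)/def2-SVP, 8.4 eV.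

The energies remain. For these, what follows is electronic energy at PBE0-D3(BJ)/def2-TZVP on geometries from B3LYP-D3(BJ)/def2-SVP in the gas phase, with each barrier counted from the complex of the two partners, wherever nothing else is named. What does it cost to bring the two partners into their shapes at the saddle point? The electronic distortion energy of partner B at B3LYP-D3(BJ)/def2-SVP in the gas phase, 12.1 kcal/mol, is smaller than that of partner A, 16.1 kcal/mol. Opposite these costs stands an electronic interaction energy of -18.5 kcal/mol between the two distorted partners at the transition state at B3LYP-D3(BJ)/def2-SVP in the gas phase. The step as a whole carries a -73.2 kcal/mol reaction energy at PBE0-D3(BJ)/def2-TZVP//B3LYP-D3(BJ)/def2-SVP in the gas phase, in electronic energy, between the minima at the two ends of the path. For the climb itself, the calculation arrives at a 15.0 kcal/mol barrier at PBE0-D3(BJ)/def2-TZVP//B3LYP-D3(BJ)/def2-SVP in the gas phase, in electronic energy, above the complex of the two partners. The blind forecast of 14.0 kcal/mol for the barrier in electronic energy above the complex of the two partners at PBE0-D3(BJ)/def2-TZVP//B3LYP-D3(BJ)/def2-SVP in the gas phase was 1.0 kcal/mol too low, which counts as a hit.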